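What sits on the atoms that react? In `COC(=O)[CH:2]=[N+:9]=[N-:7].c1ccc([C:4]#[CH:8])nc1>>COC(=O)[C@H:2]1[N:9]=[N:7][C:4](c2ccccn2)=[CH:8]1`, C2 carries an ester group and a hydrogen, C8 carries a hydrogen, and C4 carries a pyridine ring. N7 is the terminal nitrogen, and N9 stands between it and C2. The new bonds C2-C8 and N7-C4 form, and the drawn product is a five-membered ring.

As drawn, from left to right, this step is a 1,3-dipolar cycloaddition of a diazo compound to an alkyne.

What could be said of the climb from these drawings alone? The forecaster argued that the orbital gap between the partners would not be small, since both should be electron poor. The ester and the pyridine ring should each help a little through conjugation in the forming ring.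

And what of the energy released? The forecaster reasoned that exchanging an alkyne pi bond and the dipole for two sigma bonds would release a great deal of energy. The loss of the diazo stabilization should moderate that, and so should the break in conjugation at the ring carbon C2. Conjugation of the new carbon-carbon double bond with the pyridine ring should add some stabilization.

Before any figure can be trusted, its terms must be fixed: energies are given in electronic energy at ωB97M-V/def2-TZVP//B3LYP-D3(BJ)/def2-SVP in the gas phase and a barrier is counted from the separated molecules, unless something else is named.

How high, then, is the saddle point? The calculation arrives at a barrier that comes to 18.0 kcal/mol above the separated molecules, in electronic energy at ωB97M-V/def2-TZVP//B3LYP-D3(BJ)/def2-SVP in the gas phase. The blind forecast of 17.0 kcal/mol for the barrier in electronic energy above the separated molecules at ωB97M-V/def2-TZVP//B3LYP-D3(BJ)/def2-SVP in the gas phase was 1.0 kcal/mol too low, which counts as a hit.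

Does that figure depend on the method? On the geometries optimised at B3LYP-D3(BJ)/def2-SVP, the saddle point's and those of the minima on both sides, the barrier in electronic energy above the separated molecules in the gas phase comes to 14.2 kcal/mol at B3LYP-D3(BJ)/def2-SVP, 13.2 kcal/mol at PBE0-D3(BJ)/def2-SVP, 20.0 kcal/mol at ωB97X-D/def2-TZVP and 18.0 kcal/mol at ωB97M-V/def2-TZVP. Taking the geometry's own method as the reference for one pair, from B3LYP-D3(BJ)/def2-SVP to ωB97X-D/def2-TZVP//B3LYP-D3(BJ)/def2-SVP the barrier, counted from the separated molecules, rises by 5.8 kcal/mol; both barriers are in electronic energy in the gas phase.

What does a surrounding continuum do to the barrier? The barrier, counted from the separated molecules, rises by 1.5 kcal/mol on the way from the gas phase into a conductor-like polarizable continuum model of acetonitrile, at B3LYP-D3(BJ)/def2-SVP, in electronic energy. With a second model of that solvent, the barrier, counted from the separated molecules, moves by 0.6 kcal/mol on the way from the gas phase into the SMD (solvation model based on density) continuum model of acetonitrile, at B3LYP-D3(BJ)/def2-SVP, in electronic energy: the two values count as about the same. Turning to the other solvent, the barrier, counted from the separated molecules, moves by 0.8 kcal/mol on the way from the gas phase into a conductor-like polarizable continuum model of toluene, at B3LYP-D3(BJ)/def2-SVP, in electronic energy: the two values count as about the same. With its second model, the barrier, counted from the separated molecules, moves by 0.4 kcal/mol on the way from the gas phase into the SMD (solvation model based on density) continuum model of toluene, at B3LYP-D3(BJ)/def2-SVP, in electronic energy: the two values count as about the same.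

Where does the step lead?

The path ends with a reaction energy that comes to -36.2 kcal/mol between the minima at the two ends of the path, in electronic energy at B3LYP-D3(BJ)/def2-SVP in the gas phase. The step also has a reaction energy that comes to -41.3 kcal/mol between the minima at the two ends of the path, in electronic energy at ωB97M-V/def2-TZVP//B3LYP-D3(BJ)/def2-SVP in the gas phase. The two sides show a reaction energy that comes to -51.8 kcal/mol between the separate, relaxed molecules of the two sides, in electronic energy at ωB97M-V/def2-TZVP//B3LYP-D3(BJ)/def2-SVP in the gas phase. The blind forecast of -38.0 kcal/mol for the reaction energy in electronic energy between the separate, relaxed molecules of the two sides at ωB97M-V/def2-TZVP//B3LYP-D3(BJ)/def2-SVP in the gas phase was 13.8 kcal/mol too high.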